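Which bonds have to be made and broken in `CC(C)O[C:2]1=[C:3](Cl)[C:10](=[O:5])[C:9](=[O:7])[O:8]1>>CC(C)O[C:2]([C:3](Cl)=[C:10]=[O:5])=[O:8].[C-:9]#[O+:7]`?

As drawn, from left to right, this step is a loss of carbon monoxide from a furan-2,3-dione to an alpha-oxoketene.

What is the reactant? It is a ring of five atoms: C2, C3, C10, C9 and O8, with O8 linking C9 to C2. C2 carries the isopropoxy group through its oxygen and stands in a double bond to C3. C3 carries the chlorine. C10 and C9 are bonded to each other, and each is a carbonyl carbon, C10 with O5 and C9 with O7.

What does the ring lose? Two bonds break, O8-C9 and C9-C10, and these are the two bonds that hold C9 in the ring. C9 leaves with O7 as a separate molecule, and the ring is open.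

Does any bond form between atoms that were apart? None does. The rest of the change lies in bonds that are present in the reactant already, each between the same two atoms as before.

Which of these change their order as drawn? C9-O7 rises to a triple bond, with a negative formal charge on C9 and a positive one on O7. O8-C2 rises to a double bond, C3-C2 drops to a single bond, and C10-C3 rises to a double bond.

What is new in the other product? It is an open chain: C2 is now the carbon of an ester group, holding O8 and the isopropoxy oxygen, and C3, with its chlorine, links C2 to C10, which has double bonds to C3 and O5.

Both barriers count from the reactant at its lowest located minimum, at B3LYP-D3(BJ)/def2-SVP in the gas phase, with geometries and harmonic frequencies of that level; in this class one molecule passes through the saddle point. Added here is the change in zero-point energy, the energy that a molecule's vibrations keep even at absolute zero. This reaction's barrier: 21.1 kcal/mol in electronic energy, 18.4 kcal/mol with zero-point energy; the correction is -2.7 kcal/mol. Over 313 counted reactions of the class: a median of -2.8 kcal/mol, -3.0 kcal/mol to -2.5 kcal/mol for four in five. Among these reactions a correction of -2.8 kcal/mol brought the electronic barrier to the one with zero-point energy, within a margin of 0.3 kcal/mol, in at least four cases in five. 21.1 kcal/mol less 2.8 kcal/mol leaves 18.3 kcal/mol; computed: 18.4 kcal/mol; the gap, 0.1 kcal/mol, lies inside the margin.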